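`O=[C:9]=[CH:3]Cl.CC[C:1](C)=[C:7]=O`

Bonds made and bonds broken, all among C1, C3, C7 and C9, read straight off the drawing: `O=[C:9]=[CH:3]Cl.CC[C:1](C)=[C:7]=O>>CC[C@@:1]1(C)[C:9](=O)[C@H:3](Cl)[C:7]1=O`. As drawn, from left to right, this step is a [2+2] cycloaddition of two ketenes to a cyclobutane-1,3-dione.

The left molecule is chloroketene. C9 is its ketene carbon, with double bonds to its oxygen and to C3. C3 carries the chlorine and one hydrogen. The right molecule is ethylmethylketene. C7 is its ketene carbon, double-bonded to its oxygen and to C1, and C1 carries one ethyl group and one methyl group. Neither molecule has a ring, and neither carries a formal charge.

Two bonds form, and each runs between the two molecules. C3-C7 joins the chlorine-bearing carbon of the left molecule to the ketene carbon of the right one. C9-C1 joins the ketene carbon of the left molecule to the carbon with the ethyl and methyl groups. Nothing on the drawing breaks outright. C3-C9 drops to a single bond. C1-C7 drops to a single bond. The carbon-oxygen double bonds on C9 and C7 stay as drawn.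

New in the product is a four-membered all-carbon ring, running C1, C9, C3, C7 and back to C1. C9 and C7 are ring ketone carbons, with C1 between them on one side and C3 on the other. C3 now bears the chlorine, its hydrogen and two ring carbons. C1 bears the ethyl group, the methyl group and two ring carbons. The drawn product gives a defined configuration at both C1 and C3.

B3LYP-D3(BJ)/def2-SVP for energies, geometries and harmonic frequencies alike, ideal gases at 298.15 K and 1 atm each; in this class two molecules meet at the saddle point, and barriers count from the separated molecules. From electronic to Gibbs free energy a barrier adds three changes: zero-point energy, thermal enthalpy, and entropy times minus the temperature. A correction of +13.2 kcal/mol leads from 17.9 kcal/mol in electronic energy to 31.1 kcal/mol in free energy. The entropy term alone comes to +13.0 kcal/mol: at the saddle point two molecules move as one unit, and free motion has turned into vibration. Over 99 counted reactions of the class: a median of +13.8 kcal/mol, +12.9 kcal/mol to +14.7 kcal/mol for four in five; here it lies inside that range. Adding 13.8 kcal/mol to the electronic barrier of each of these reactions gave the one in free energy to within 0.9 kcal/mol in at least four cases in five: the margin to keep. Here: 31.7 kcal/mol by the sum, 31.1 kcal/mol by the calculation: 0.6 kcal/mol apart, inside the margin.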